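How high is the barrier when a trifluoromethyl radical meets this alkene, and how close do the two carbons stand at the top of it? The reaction as drawn is `CN1CCC(n2cc(-c3cnc(N)c(-c4nc5ccccc5n4-c4cccc(NC(=O)[C:1](C)=[CH2:5])c4)n3)cn2)CC1.F[C:4](F)F>>CN1CCC(n2cc(-c3cnc(N)c(-c4nc5ccccc5n4-c4cccc(NC(=O)[C:1](C)[CH2:5][C:4](F)(F)F)c4)n3)cn2)CC1`. What happens here is an attack of a carbon radical at the methylene carbon of an alkene that bears a carbonyl group.

What has to be known before any energy means something? First, the atoms. C4 is the radical carbon and carries three fluorines. C5 is the methylene end of the alkene, with two hydrogens. C1, the other alkene carbon, carries a methyl group and the carbonyl group of an amide. The nitrogen of that amide stands on a benzene ring, and the large heterocyclic remainder of the substrate lies beyond that ring and holds none of the reacting atoms. One new bond is drawn, C5-C4. C5-C1 becomes single, and the product carries its radical centre on C1, next to the carbonyl group.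

Two lengths need checking. How near must C4 come to C5, and how much has the alkene bond changed at that point? The computation finds a C5-C1 length of 1.33 Å at the path's reactant end. For the pair that bonds, the computed structure shows C5-C4 measuring 2.43 Å at the transition state, beside C5-C1 measuring 1.34 Å in the transition structure. The radical on the right of the drawing carries C5-C4 measuring 1.51 Å in the path's last minimum and C5-C1 at 1.49 Å at the product end.

Now the question of cost. For what comes next, values are gas-phase free energy (low modes after Grimme, 298 K, 1 atm), measured from the complex of the two partners. Behind both geometries and energies stands the neural network potential OrbMol v2. The addition has a barrier of 3.5 kcal/mol. And where does the step finish? The balance is a -37.6 kcal/mol reaction energy from start to end of the path. Only one starting arrangement and conformer of the partners was followed. The potential was fitted to ωB97M-V with def2-TZVPD.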